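Notes to self on what "the barrier" means for one saddle point. The step as drawn: `C[C:1]#[N+:4][CH2-:3].CCO[C:6]1=[CH:7]CCC1>>CCO[C@@:6]12CCC[C@@H:7]1[CH2:3][N:4]=[C:1]2C`. Left partner: C1 carries a methyl group and is joined to N4 by a triple bond as drawn. N4 has the formal plus charge, and next to it sits C3, a methylene end with the formal minus charge. Right partner: an ethoxy group sits on C6, one end of the ring double bond, and C7, the other end, carries one hydrogen. That double bond lies inside a five-membered carbon ring.

Comparing the two sides, two bonds form: C1-C6 and C3-C7. C6-C7 drops to a single bond. The methyl-bearing carbon ends up in a carbon-nitrogen double bond, and the formal charges are gone. The ethoxy group stays on C6, and C6 and C7 are both stereocentres in the drawn product. The product is two five-membered rings sharing one bond.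

The step drawn here, read from left to right, is a 1,3-dipolar cycloaddition of a nitrile ylide to an alkene.

Now the questions for these notes. How high does the saddle point lie above the two separated molecules? How far does that number move when the method changes and the structures stay put? And what does a continuum around the molecules do to it?

What follows is electronic energy at ωB97M-V/def2-TZVP on geometries from B3LYP-D3(BJ)/def2-SVP in the gas phase, with each barrier counted from the separated molecules, wherever nothing else is named. For this step the calculation gives a barrier of 11.9 kcal/mol in electronic energy above the separated molecules at ωB97M-V/def2-TZVP//B3LYP-D3(BJ)/def2-SVP in the gas phase. Write that one down as the reference value for these notes.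

How far does the number move with the method? Level after level on the same structures (the saddle point and the minima on both sides, from B3LYP-D3(BJ)/def2-SVP), the barrier in electronic energy above the separated molecules in the gas phase reads 8.2 kcal/mol at B3LYP-D3(BJ)/def2-SVP, 17.9 kcal/mol at B3LYP/6-31G(d), 7.0 kcal/mol at B3LYP-D3(BJ)/6-31G(d), 7.6 kcal/mol at PBE0-D3(BJ)/def2-SVP and 11.9 kcal/mol at ωB97M-V/def2-TZVP. Each of these is worth noting as a shift against the method that made the geometries. For the first comparison, going from B3LYP-D3(BJ)/def2-SVP to B3LYP/6-31G(d)//B3LYP-D3(BJ)/def2-SVP, in electronic energy in the gas phase, raises the barrier, counted from the separated molecules, by 9.7 kcal/mol. For the second, going from B3LYP-D3(BJ)/def2-SVP to B3LYP-D3(BJ)/6-31G(d)//B3LYP-D3(BJ)/def2-SVP, in electronic energy in the gas phase, lowers the barrier, counted from the separated molecules, by 1.2 kcal/mol. For the third, going from B3LYP-D3(BJ)/def2-SVP to PBE0-D3(BJ)/def2-SVP//B3LYP-D3(BJ)/def2-SVP, in electronic energy in the gas phase, moves the barrier, counted from the separated molecules, by 0.6 kcal/mol: the two values count as about the same.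

Solvent comes last, with three continuum settings to go through. To begin with, the barrier, counted from the separated molecules, rises by 1.9 kcal/mol on the way from the gas phase into a conductor-like polarizable continuum model of acetonitrile, at B3LYP-D3(BJ)/def2-SVP, in electronic energy. Next, the barrier, counted from the separated molecules, rises by 2.9 kcal/mol on the way from the gas phase into the SMD (solvation model based on density) continuum model of acetonitrile, at B3LYP-D3(BJ)/def2-SVP, in electronic energy. And for the third setting, the barrier, counted from the separated molecules, rises by 2.5 kcal/mol on the way from the gas phase into the SMD (solvation model based on density) continuum model of toluene, at B3LYP-D3(BJ)/def2-SVP, in electronic energy.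

That leaves where the step leads, from the two partners to the closed bicyclic product. The computed path has a -59.0 kcal/mol reaction energy in electronic energy between the minima at the two ends of the path at B3LYP-D3(BJ)/def2-SVP in the gas phase. The calculation also gives a -68.5 kcal/mol reaction energy in electronic energy between the minima at the two ends of the path at ωB97M-V/def2-TZVP//B3LYP-D3(BJ)/def2-SVP in the gas phase.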